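`CC(C)C[C:11]1=[C:2](C)[CH2:4][CH:3]=[CH:10][CH2:8]1>>CC(C)C[c:11]1[c:2](C)[cH:4][cH:3][cH:10][cH:8]1.[H][H]`

`C[C:2]1=[C:11](Oc2ccccc2)[CH2:8][CH:10]=[CH:3][CH2:4]1>>C[c:2]1[c:11](Oc2ccccc2)[cH:8][cH:10][cH:3][cH:4]1.[H][H]`

Read from left to right, both reactions drawn here are of one class: each is a loss of dihydrogen from a cyclohexa-1,4-diene to an arene.

The single change between the two structures lies on C11: the isobutyl member carries an isobutyl group there, and the phenoxy member carries a phenoxy group, joined to the ring through its oxygen atom. Everything else in the two reactants is drawn alike. Each reactant is a six-membered carbon ring with two double bonds, one joining C11 and C2, the other joining C3 and C10. C2 bears a methyl group. The two ring methylene carbons are C4, which lies between C2 and C3, and C8, which lies between C10 and C11. In both reactions the bonds H8-C8 and C4-H4 break and the bond H8-H4 forms, and the two hydrogen atoms leave as one molecule of dihydrogen. The changed group is part of none of these three bonds. Its ring atom, C11, is bonded directly to C8, so the group sits next to a carbon that loses a hydrogen. The products are dihydrogen and, in each member, a benzene ring with the methyl group on C2 and the changed group on the neighbouring C11, while C4, C3, C10 and C8 each keep one hydrogen.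

Either member's barrier starts from the reactant at its lowest located minimum; gaps of 1.0 kcal/mol or less are left uncalled; every barrier below is an electronic energy in the gas phase; the energies at both levels rest on the geometries optimised at B3LYP-D3(BJ)/def2-SVP.

The isobutyl member comes to a barrier of 49.8 kcal/mol at M06-2X/def2-TZVP, the phenoxy member to one of 53.0 kcal/mol; the isobutyl member's is the lower by 3.2 kcal/mol.

The isobutyl member's barrier stands at 48.9 kcal/mol and the phenoxy member's at 52.2 kcal/mol at ωB97M-V/def2-TZVP: the isobutyl member has the lower one, by 3.3 kcal/mol.

The isobutyl member's barrier moves by -0.9 kcal/mol from M06-2X/def2-TZVP to ωB97M-V/def2-TZVP, the phenoxy member's by -0.8 kcal/mol; the gap between the two, counted as the phenoxy member's barrier less the isobutyl member's, changes from +3.2 kcal/mol to +3.3 kcal/mol, by 0.1 kcal/mol.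

Taking the counted pairs of the class together, 107 pairs of 71 reactions, barriers move by 0.6 kcal/mol in the median, gaps by 0.2 kcal/mol, each taken without its sign; in eight of ten pairs the gap moves by 0.4 kcal/mol at most; 44 of the pairs have a gap that is called at M06-2X/def2-TZVP: at ωB97M-V/def2-TZVP the order is kept in 41 of these, turned round in none and too close to call in 3; this pair is among those counted.

When a further pair of the class is taken up, the gap at ωB97M-V/def2-TZVP is estimated as the gap at M06-2X/def2-TZVP, plus or minus 0.4 kcal/mol in eight cases of ten; a single barrier is another matter: its median move, 0.6 kcal/mol, is at least twice the gap's, 0.2 kcal/mol; how true either level is lies outside these numbers.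

Worked on this pair: a move of 0.1 kcal/mol, within the 0.4 kcal/mol that eight of ten keep; the pair's order holds: the isobutyl member has the lower barrier at M06-2X/def2-TZVP and at ωB97M-V/def2-TZVP.

How often such an estimate holds was counted on some computed cases of the class; for further cases it may hold less often.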